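The trifluoromethyl member is drawn as `O=[C:7]1[O:2][C@@H:1]2[CH:10]=[CH:6][C@@:11]1(C(F)(F)F)[C:9](c1cccs1)=[CH:3]2>>O=[C:7]=[O:2].FC(F)(F)[c:11]1[cH:6][cH:10][cH:1][cH:3][c:9]1-c1cccs1`, and the chloro member as `O=[C:7]1[O:2][C@H:1]2[CH:10]=[CH:6][C@:11]1(Cl)[C:9](c1cccs1)=[CH:3]2>>O=[C:7]=[O:2].Cl[c:11]1[cH:6][cH:10][cH:1][cH:3][c:9]1-c1cccs1`. Taken from left to right as drawn, the one reaction is a retro-Diels-Alder loss of carbon dioxide from the bicyclic adduct of a 2-pyrone and an alkyne and so is the other.

The trifluoromethyl member and the chloro member share one skeleton on the left-hand side: a single bicyclic molecule in which the bridgehead atoms C11 and C1 are linked by three bridges of two atoms each. One bridge is C7 and O2, with a carbonyl oxygen on C7; the second is C6 and C10, joined by a double bond; the third is C9 and C3, also joined by a double bond, with a thiophene ring on C9. Each right-hand side holds two separate molecules: carbon dioxide, made of C7, O2 and the carbonyl oxygen, and a benzene ring made of C11, C6, C10, C1, C3 and C9. Two bonds are gone in both members: C11-C7 and C1-O2. O2-C7 rises to a double bond. C11-C6, C11-C9, C10-C1 and C1-C3 gain double-bond character, and C6-C10 and C9-C3, drawn double on the left-hand side, are bonds of the benzene ring on the right-hand side. The one group changed stands on C11: the trifluoromethyl group in the trifluoromethyl member, a chlorine atom in the chloro member. On the left-hand side it sits on an atom whose bond changes: C11 is one end of C11-C7. C1-O2 lies further off, at the other bridgehead. On the right-hand side the group stands on ring carbon C11, next to C9, and carbon dioxide holds no part of it.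

In the solvent model no structure is relaxed again: reactants and products stand as optimised in the gas phase; right-hand side less left-hand side, taken between the separate, relaxed molecules of the two sides: that is either member's reaction energy; a difference of 1.0 kcal/mol or less is too close to call; above that, the lower reaction energy is the more negative or less positive one; the level B3LYP-D3(BJ)/def2-SVP and electronic energy are common to the four reaction energies. The trifluoromethyl member's reaction energy in the gas phase amounts to -49.2 kcal/mol, the chloro member's to -51.2 kcal/mol; the chloro member's reaction energy is the lower of the two, by 2.0 kcal/mol. Taken in a conductor-like polarizable continuum model of acetonitrile, the reaction energy is -46.3 kcal/mol in the trifluoromethyl member's case and -47.9 kcal/mol in the chloro member's: the chloro member is lower in reaction energy by 1.6 kcal/mol. Run the chloro member's reaction forwards and the trifluoromethyl member's backwards, on paper: the energy of that exchange is the chloro member's reaction energy less the trifluoromethyl member's. Putting the conductor-like model of acetonitrile in place of the gas phase shifts the trifluoromethyl member's reaction energy by +2.9 kcal/mol and the chloro member's by +3.3 kcal/mol; with its sign, the difference is -2.0 kcal/mol before and -1.6 kcal/mol after the change, 0.4 kcal/mol apart. The count for this class covers 326 pairs built from 245 reactions: this change of medium shifts a reaction energy by 3.1 kcal/mol and the difference within a pair by 0.3 kcal/mol, median sizes; in eight pairs out of ten the difference changes by at most 0.5 kcal/mol; 247 pairs can be ranked in the gas phase, and in the conductor-like model of acetonitrile the ranking is unchanged in 234, reversed in none and lost, as too close, in 13; this pair is part of that count. If the pair is a new one of this class, estimate the difference in the conductor-like model of acetonitrile by the one in the gas phase; eight times out of ten the two lie within 0.5 kcal/mol; of the 247 ranked pairs the ranking survives in 234; one reaction energy alone shifts by 3.1 kcal/mol in the median, at least double the 0.3 kcal/mol of a difference; agreement between the two settings is counted; the accuracy of the continuum model is a separate matter. The rule, applied to this pair, misses by 0.4 kcal/mol, within the 0.5 kcal/mol allowed; and the chloro member keeps the lower reaction energy from the gas phase to the conductor-like model of acetonitrile.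

How often such an estimate holds was counted on some computed cases of the class; for further cases it may hold less often.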